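`[H]/N=[C:2](/C)[CH2:3][N:8]=[CH2:7]`

Student: If a paper quotes one barrier for this rearrangement, how far does that number move when only the level of theory is changed?

Tutor: Let us begin with the bonds. C2-N8 forms and C2-C3 breaks, both in the same step. Written out with its labels, the reaction is `[H]/N=[C:2](/C)[CH2:3][N:8]=[CH2:7]>>[H]/N=[C:2](/C)[N+:8]([CH2-:7])=[CH2:3]`. In the reactant `[H]/N=[C:2](/C)[CH2:3][N:8]=[CH2:7]`, the imine carbon C2 carries a methyl group and is joined to the methylene carbon C3. C3 in turn is joined to N8, and N8 holds a double bond to the terminal methylene C7. In the product `[H]/N=[C:2](/C)[N+:8]([CH2-:7])=[CH2:3]`, C2 is attached to N8 directly. As drawn, N8 now bears a positive formal charge and C7 a negative one. C7-N8 drops to a single bond, and C3-N8 rises to a double bond. So the imidoyl carbon C2 moves from C3 to the neighbouring atom N8, and at the saddle point the reacting atoms C2, C3 and N8 form a ring of three atoms.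

The structures tell us what moves. They leave open how high the climb is, and what the other levels make of it. For a number we need a convention, and here it is: the level is B3LYP-D3(BJ)/def2-SVP in the gas phase and the energies are given in electronic energy, unless something else is named; a barrier is counted from the minimum at the reactant end of the path. The saddle point and the minima on both sides of it were optimised at that level only, and each other level is a single point on those structures.

How high is the barrier, then? The calculation gives this result: with the saddle point and the minima on both sides kept as optimised at B3LYP-D3(BJ)/def2-SVP, the barrier in electronic energy above the minimum at the reactant end of the path in the gas phase comes to 62.6 kcal/mol at B3LYP/def2-SVP, 65.7 kcal/mol at M06-2X/def2-TZVP and 62.4 kcal/mol at B3LYP-D3(BJ)/def2-SVP.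

What about the energy of the product against the reactant? At the geometry's own level the calculation gives a reaction energy of 30.8 kcal/mol in electronic energy between the minima at the two ends of the path at B3LYP-D3(BJ)/def2-SVP in the gas phase. With the same functional, stripped of its correction term, it gives a reaction energy of 31.5 kcal/mol in electronic energy between the minima at the two ends of the path at B3LYP/def2-SVP//B3LYP-D3(BJ)/def2-SVP in the gas phase. With the other functional and basis set it gives a reaction energy of 34.4 kcal/mol in electronic energy between the minima at the two ends of the path at M06-2X/def2-TZVP//B3LYP-D3(BJ)/def2-SVP in the gas phase.

Now to your actual question, the shifts of the barrier against the geometry's own level, taken in the same order. According to the calculation, going from B3LYP-D3(BJ)/def2-SVP to B3LYP/def2-SVP//B3LYP-D3(BJ)/def2-SVP, in electronic energy in the gas phase, moves the barrier, counted from the minimum at the reactant end of the path, by 0.2 kcal/mol, which counts as about the same. For the second change of level, going from B3LYP-D3(BJ)/def2-SVP to M06-2X/def2-TZVP//B3LYP-D3(BJ)/def2-SVP, in electronic energy in the gas phase, raises the barrier, counted from the minimum at the reactant end of the path, by 3.3 kcal/mol.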